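`C[C:9]1=[CH:5][CH2:10][S:8](=O)(=O)[CH2:7][CH:3]=[C:1]1c1cccc(F)c1`

Question: how high is the barrier of this step, and what does the number quoted for it depend on?

Answer: two bonds have to break, C10-S8 and C7-S8, in `C[C:9]1=[CH:5][CH2:10][S:8](=O)(=O)[CH2:7][CH:3]=[C:1]1c1cccc(F)c1>>C/[C:9]([CH:5]=[CH2:10])=[C:1](\c1cccc(F)c1)[CH:3]=[CH2:7].O=[S:8]=O`. Sulfur leaves with both of its oxygens, and the six ring carbons remain as an open chain. In the same step C10-C5 rises to a double bond, C9-C1 rises to a double bond and C3-C7 rises to a double bond. C5-C9 drops to a single bond in the same step, and C1-C3 drops to a single bond. The methyl group on C9 and the fluorophenyl ring on C1 stay where they are. As drawn, from left to right, this step is a cheletropic loss of sulfur dioxide from a 2,7-dihydrothiepine 1,1-dioxide to a hexa-1,3,5-triene whose middle double bond is cis along the chain. In the triene that forms, the chain runs cis through the middle double bond, so the two other groups on that bond, one of them a methyl group, stand cis to each other; whether the bond is labelled E or Z depends only on the priority ranks of its groups.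

Four things stay open. From which starting point is the barrier counted? What becomes of it when the level of theory changes on the same geometries? What does a continuum solvent do to it? Where does the step end in energy?

To begin the count, the level is ωB97M-V/def2-TZVP//B3LYP-D3(BJ)/def2-SVP in the gas phase and the energies are given in electronic energy, unless something else is named; a barrier is counted from the reactant at its lowest located minimum. For the step as drawn, the calculation finds a barrier in electronic energy above the reactant at its lowest located minimum at ωB97M-V/def2-TZVP//B3LYP-D3(BJ)/def2-SVP in the gas phase that comes to 40.0 kcal/mol. A second starting point is the minimum that the path itself reaches on the reactant side. From there the step shows a barrier in electronic energy above the minimum at the reactant end of the path at ωB97M-V/def2-TZVP//B3LYP-D3(BJ)/def2-SVP in the gas phase that comes to 40.1 kcal/mol.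

Now the level of theory. Keeping the structures of the saddle point and of the minima on both sides as B3LYP-D3(BJ)/def2-SVP gave them, the barrier in electronic energy above the reactant at its lowest located minimum in the gas phase is 23.1 kcal/mol at B3LYP-D3(BJ)/def2-SVP, 35.2 kcal/mol at M06-2X/6-31G(d), 37.1 kcal/mol at M06-2X/def2-TZVP, 34.4 kcal/mol at ωB97X-D/6-311+G(d,p) and 40.0 kcal/mol at ωB97M-V/def2-TZVP. Each of these values can also be read against the level that produced the geometries. Taking the series one entry at a time, set against B3LYP-D3(BJ)/def2-SVP, M06-2X/6-31G(d)//B3LYP-D3(BJ)/def2-SVP raises the barrier, counted from the reactant at its lowest located minimum, by 12.1 kcal/mol, both in electronic energy in the gas phase. Next in the series, set against B3LYP-D3(BJ)/def2-SVP, M06-2X/def2-TZVP//B3LYP-D3(BJ)/def2-SVP raises the barrier, counted from the reactant at its lowest located minimum, by 14.0 kcal/mol, both in electronic energy in the gas phase. For the remaining comparison, set against B3LYP-D3(BJ)/def2-SVP, ωB97X-D/6-311+G(d,p)//B3LYP-D3(BJ)/def2-SVP raises the barrier, counted from the reactant at its lowest located minimum, by 11.3 kcal/mol, both in electronic energy in the gas phase.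

The medium comes at the end of this survey, with two continuum models for each of two solvents. For the first solvent, going from the gas phase to a conductor-like polarizable continuum model of acetonitrile at B3LYP-D3(BJ)/def2-SVP, in electronic energy, raises the barrier, counted from the reactant at its lowest located minimum, by 1.3 kcal/mol. With the second model of that solvent, going from the gas phase to the SMD (solvation model based on density) continuum model of acetonitrile at B3LYP-D3(BJ)/def2-SVP, in electronic energy, raises the barrier, counted from the reactant at its lowest located minimum, by 1.2 kcal/mol. Turning to the other solvent, going from the gas phase to a conductor-like polarizable continuum model of toluene at B3LYP-D3(BJ)/def2-SVP, in electronic energy, moves the barrier, counted from the reactant at its lowest located minimum, by 0.8 kcal/mol, which counts as about the same. With its second model, going from the gas phase to the SMD (solvation model based on density) continuum model of toluene at B3LYP-D3(BJ)/def2-SVP, in electronic energy, moves the barrier, counted from the reactant at its lowest located minimum, by 0.4 kcal/mol, which counts as about the same.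

The step leads to `C=C/C(C)=C(\C=C)c1cccc(F)c1` and `O=S=O`. The path closes with a 16.6 kcal/mol reaction energy in electronic energy between the minima at the two ends of the path at B3LYP-D3(BJ)/def2-SVP in the gas phase. It also carries a 25.8 kcal/mol reaction energy in electronic energy between the minima at the two ends of the path at ωB97M-V/def2-TZVP//B3LYP-D3(BJ)/def2-SVP in the gas phase.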